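The question is what the step `C[CH:2]=[N+:3]=[N-:5].C/[CH:7]=[CH:9]\C=O>>C[C@H:2]1[N:3]=[N:5][C@H:9](C=O)[C@@H:7]1C` does to its bonds and what that costs. Read off the drawing, one methyl group sits on C2, the carbon end of the diazo unit, and a second methyl group sits on C7. C9 carries the aldehyde group, and a double bond joins C7 to C9. N3 bears a formal positive charge and N5 a formal negative charge. Partner A is `C[CH:2]=[N+:3]=[N-:5]`, which bears C2, N3 and N5, and partner B is `C/[CH:7]=[CH:9]\C=O`, which bears C7 and C9. As drawn, from left to right, this step is a 1,3-dipolar cycloaddition of a diazo compound to an alkene.

Two new bonds form, C2-C7 and N5-C9. The ring of the drawn product has five atoms: C2, N3, N5, C9 and C7. C2-N3 drops to a single bond, and C7-C9 drops to a single bond.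

The forecaster reasoned that C2 would be the nucleophilic end of the diazo compound. It expected the aldehyde group to draw density most strongly from C7. Donation from C2 into C7 should then be the main interaction, and that bond should form first. The forecaster argued that N5-C9 would rest on a weaker interaction and would lag. The forecaster judged that the methyl group on C2 would ease the addition and that the one on C7 would hinder it, so that the two effects would roughly cancel. The forecaster concluded that C2-C7 would be the shorter of the two forming bonds at the transition state.

The optimised structure has lengths of 2.13 Å for C2-C7 and 2.49 Å for N5-C9 at the transition state. For comparison, the ring itself has C2-C7 measuring 1.54 Å at the product end of the path and N5-C9 measuring 1.52 Å. The blind forecast of 2.20 Å for C2-C7 at the transition state proved 0.07 Å too long, which counts as a hit. Turning to the second contact, the forecast of 2.60 Å for N5-C9 proved 0.11 Å too long, which counts as a hit.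

The charges are IAO charges and the bond orders are of Wiberg's kind, in the IAO basis, at B3LYP-D3(BJ)/def2-SVP. How far has each forming bond come? C2-C7 has made 41% of its change in bond order at the transition state, and N5-C9 has made 21% of its change in bond order. The bond order of C2-C7 at the transition state, 0.40, is larger than that of N5-C9, 0.20. Along the path C2-C7 changes before N5-C9. The blind forecast that C2-C7 would be further along than N5-C9 at the transition state holds: at the transition state, N5-C9 is less advanced than C2-C7. The two bonds that end as single bonds show a C2-N3 bond order of 1.25 at the transition state and a C7-C9 bond order of 1.47. The path has a single stage, with a synchronicity of 0.68 at the transition state. This is an early transition state.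

What does the step cost? Unless the sentence names something else, read every energy as electronic energy at M06-2X/def2-TZVP on geometries from B3LYP-D3(BJ)/def2-SVP in the gas phase and every barrier as measured from the complex of the two partners. The barrier in electronic energy above the complex of the two partners in the gas phase, always with the saddle point and the minima on both sides as optimised at B3LYP-D3(BJ)/def2-SVP, comes to 10.9 kcal/mol at B3LYP-D3(BJ)/def2-SVP, 11.2 kcal/mol at B3LYP-D3(BJ)/def2-TZVP, 9.4 kcal/mol at PBE0-D3(BJ)/def2-TZVP, 12.0 kcal/mol at ωB97X-D/6-311+G(d,p) and 13.2 kcal/mol at M06-2X/def2-TZVP. On the height of the climb, the blind forecast of 13.0 kcal/mol for the barrier in electronic energy above the complex of the two partners at M06-2X/def2-TZVP//B3LYP-D3(BJ)/def2-SVP in the gas phase proved 0.2 kcal/mol too low, which counts as a hit.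

What does it take to bend each partner into shape? The electronic distortion energy of partner B at B3LYP-D3(BJ)/def2-SVP in the gas phase, 8.1 kcal/mol, is smaller than that of partner A, 14.5 kcal/mol. The 14.5 kcal/mol of electronic energy to distort partner A, the 8.1 kcal/mol of electronic energy to distort partner B and the electronic interaction energy of -17.5 kcal/mol between them add up to the barrier of 5.1 kcal/mol in electronic energy above the separated molecules at B3LYP-D3(BJ)/def2-SVP in the gas phase. One caution: in a basis of this size each partner borrows the other's basis functions once the two are close, which lowers the complex and the transition state by a few kcal/mol against the separated molecules (basis-set superposition).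

Where does the step end? The path closes with a -28.5 kcal/mol reaction energy in electronic energy between the minima at the two ends of the path at M06-2X/def2-TZVP//B3LYP-D3(BJ)/def2-SVP in the gas phase.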